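`C[CH:7]=[N+:3]=[N-:1].C[C:8](C1CC1)=[S:5]`

Two bonds have to be made, C7-S5 and N1-C8, and none has to be broken outright in `C[CH:7]=[N+:3]=[N-:1].C[C:8](C1CC1)=[S:5]>>C[C@H:7]1[N:3]=[N:1][C@@:8](C)(C2CC2)[S:5]1`. The step drawn here, read from left to right, is a 1,3-dipolar cycloaddition of a diazo compound to a thiocarbonyl group.

The left side holds diazoethane and a thioketone. In diazoethane, C7 bears a methyl group and one hydrogen and is double-bonded to N3, which carries the formal positive charge; N1 is the terminal nitrogen and carries the formal negative charge. In the thioketone, C8 bears a methyl group and a cyclopropyl group and is double-bonded to S5. The right side holds one molecule with no formal charges, built on a ring of five atoms that runs S5, C7, N3, N1, C8, with a double bond between N3 and N1. C7-N3 drops to a single bond. S5-C8 drops to a single bond. In the product, sulfur stands between the two ring carbons, and the two nitrogens stand side by side opposite it. C7 is bonded to S5, N3, a methyl group and a hydrogen. C8 is bonded to S5, N1, a methyl group and the cyclopropyl group. C7 and C8 are both stereocentres, each drawn with a defined configuration.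

Only the level of the energy changes: the geometries are those of B3LYP-D3(BJ)/def2-SVP; reaction energies are differences between the separate, relaxed molecules of the two sides; the energies are electronic, in the gas phase. For this step the calculation gives a reaction energy of -21.3 kcal/mol at B3LYP/def2-SVP and of -29.5 kcal/mol at B3LYP-D3(BJ)/def2-SVP; the shift is -8.2 kcal/mol. Among the 71 steps counted for this class, the same change of level shifts the reaction energy by -8.1 kcal/mol in the median, by -9.5 kcal/mol to -6.2 kcal/mol in eight of ten; this step, one of those counted, lies inside that span. As to a further step of the class, its reaction energy at B3LYP/def2-SVP less 8.1 kcal/mol stands for the one at B3LYP-D3(BJ)/def2-SVP, usually to within 1.9 kcal/mol (how far the span above reaches from its median); the margin tells how well the one level can stand in for the other in this class, not how accurate either is. Applied to this step, the rule turns -21.3 kcal/mol into -29.4 kcal/mol (less 8.1 kcal/mol); the calculation at B3LYP-D3(BJ)/def2-SVP has -29.5 kcal/mol; 0.1 kcal/mol apart, inside the margin.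

How often such an estimate holds was counted on some computed cases of the class; for further cases it may hold less often.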